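`[H]/N=[N:8]\[C:3](C)(C)[C:6](C)(C)[CH3:4]`

Let us list the bonds. C4-N8 forms; C6-C4 breaks and C3-N8 breaks; C3-C6 rises to a double bond. The reactant is `[H]/N=[N:8]\[C:3](C)(C)[C:6](C)(C)[CH3:4]`, and the products are `C[C:3](C)=[C:6](C)C` and `[H]/N=[N:8]\[CH3:4]`.

Look at what sits where. C3 carries two methyl groups and the nitrogen N8. Its neighbour C6 carries three methyl groups, and C4 is one of them. In the products you find that methyl carbon on N8, and the two central carbons, each with two methyl groups, are joined by a double bond. The four reacting atoms N8, C3, C6 and C4 close a ring of four at the saddle point.

What do you want to ask? How long are the three bonds there? How far has each come? How high is the climb?

The RGD1 data set reports no path followed from this saddle point at a DFT level; it assigned the saddle point to this reaction with a trained classifier. The saddle point and the energies are the set's: electronic energies at B3LYP-D3/TZVP in the gas phase, each side as the set optimised it, each molecule on its own. Ours, at B3LYP-D3(BJ)/def2-SVP on the set's geometries, are the bond orders (Wiberg, IAO basis) and the IAO charges.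

Take the distances. The optimised saddle point has 1.96 Å for C4-N8 and 2.33 Å for C6-C4 and 1.59 Å for C3-N8 at the transition state. Which of the two breaking bonds keeps its bond order? Here the bond order of C3-N8 at the transition state, 0.81, is larger than that of C6-C4, 0.35.

How far has each bond come? In shares of change, C6-C4 has made 65% of its change in bond order at the transition state, and C4-N8 has made 49% of its change in bond order. For the nitrogen's old bond, C3-N8 has made 16% of its change in bond order. Set against the new bond, C4-N8 is further along than C3-N8 at the transition state. And against the other breaking bond, C6-C4 is further along than C3-N8 at the transition state.

Does the carbon-carbon bond in the middle show its new character? The calculation finds a C3-C6 bond order of 1.06 at the transition state.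

Where does the saddle point stand between the two sides? By the computed bond orders, on average the three forming and breaking bonds stand at 43% of their change in bond order, and the transition state is central.

Now the energies. How high is the climb? The computed result is a 73.2 kcal/mol barrier above the reactant. How do the two sides compare? You get a 19.6 kcal/mol reaction energy. And the way back? It meets a 53.6 kcal/mol reverse barrier above the separate products.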